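`[CH:2]#[N+:3][CH2-:1].c1coc(C[C:9]#[CH:4])n1>>c1coc(C[C:9]2=[CH:4][CH2:1][N:3]=[CH:2]2)n1`

`c1ccc([C:2]#[N+:3][CH2-:1])cc1.c1coc(C[C:9]#[CH:4])n1>>c1ccc([C:2]2=[N:3][CH2:1][CH:4]=[C:9]2Cc2ncco2)cc1`

The two reactions shown share their class: either one, taken from left to right as drawn, is a 1,3-dipolar cycloaddition of a nitrile ylide to an alkyne.

The hydrogen member and the phenyl member use the same alkyne: a terminal triple bond between C9 and C4, with a hydrogen on C4 and, on C9, a methylene link to an oxazole ring. On the left-hand side of each reaction, this alkyne stands beside a nitrile ylide, a chain of three heavy atoms. C2 is triple-bonded to N3, which carries the plus charge, and N3 is singly bonded to C1, a methylene end that carries the minus charge.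

The right-hand side of each reaction is one neutral molecule with a new five-membered ring containing one nitrogen. Two new bonds close that ring: C2-C9 and C1-C4. No bond is drawn as broken outright, but both triple bonds are gone. C9-C4 is a double bond in the ring, and the carbon-nitrogen triple bond of the ylide is now a carbon-nitrogen double bond. The charges on N3 and C1 are gone too.

The one group that is changed sits directly on C2, an atom whose bonds change: a hydrogen in the hydrogen member, a phenyl group in the phenyl member. On the left-hand side, that group is on the triple-bonded end of the ylide. On the right-hand side, it is on the ring carbon that holds the new C2-C9 bond.

For both members the reaction energy is taken between the separate, relaxed molecules of the two sides, right-hand side less left-hand side; at neither level is a structure relaxed again: reactants and products stand as optimised at B3LYP-D3(BJ)/def2-SVP; lower means more negative or less positive, and a lower member is named only where the two differ by more than 1.0 kcal/mol; the reaction energies compared are electronic ones, for the gas phase.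

At B3LYP/def2-SVP the reaction energy of the hydrogen member is -88.4 kcal/mol and that of the phenyl member -83.8 kcal/mol; the difference comes to 4.6 kcal/mol, and the lower value belongs to the hydrogen member.

The hydrogen member has a reaction energy of -94.0 kcal/mol at B3LYP-D3(BJ)/def2-SVP, the phenyl member one of -94.1 kcal/mol; neither is named as the lower, since 0.1 kcal/mol is too close to call.

Run the phenyl member's reaction forwards and the hydrogen member's backwards, on paper: the energy of that exchange is the phenyl member's reaction energy less the hydrogen member's.

Between B3LYP/def2-SVP and B3LYP-D3(BJ)/def2-SVP the shifts in reaction energy are -5.6 kcal/mol for the hydrogen member, -10.3 kcal/mol for the phenyl member; the difference between the two changes by 4.7 kcal/mol, from +4.6 kcal/mol to -0.1 kcal/mol.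

From 305 reactions of this class 330 pairs were formed and counted: by size, reaction energies shift by 7.0 kcal/mol in the median and differences change by 0.7 kcal/mol; eight in ten differences change by no more than 1.4 kcal/mol; ranking is possible at B3LYP/def2-SVP for 218 pairs: at B3LYP-D3(BJ)/def2-SVP the ranking comes out the same in 161, opposite in 1, too close to call in 56; the pairs counted for the class include this pair.

If a further pair from the class is to be judged, the difference at B3LYP-D3(BJ)/def2-SVP can be put equal to the one at B3LYP/def2-SVP, a rule that is off by 1.4 kcal/mol or less eight times out of ten; the lower member stays the lower in 161 of 218 pairs that can be ranked; one reaction energy alone shifts by 7.0 kcal/mol in the median, at least double the 0.7 kcal/mol of a difference; the counts compare one setting with the other and give no verdict on either level.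

This pair's own difference changes by 4.7 kcal/mol between the two settings, outside the rule's 1.4 kcal/mol; the hydrogen member lies lower at B3LYP/def2-SVP, while at B3LYP-D3(BJ)/def2-SVP no lower member can be named.

How often such an estimate holds was counted on some computed cases of the class; for further cases it may hold less often.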